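`Cl[C:3]([CH:2]=[CH2:4])=[CH2:7].C1CC1[CH:8]=[O:6]`

One position varies in this series, the group on C3 of the diene, and six groups are tried there: chloro in `C=CC(=C)Cl`, methyl in `C=CC(=C)C`, bromo in `C=CC(=C)Br`, formyl in `C=CC(=C)C=O`, trifluoromethyl in `C=CC(=C)C(F)(F)F` and fluoro in `C=CC(=C)F`. A comparison means something only if everything else stays fixed, so what is fixed? The partner is the same aldehyde each time, `O=CC1CC1`, and the atom labels are shared. The chloro member can stand for all six: `Cl[C:3]([CH:2]=[CH2:4])=[CH2:7].C1CC1[CH:8]=[O:6]>>Cl[C:3]1=[CH:2][CH2:4][O:6][C@H:8](C2CC2)[CH2:7]1`.

Which bonds have to change? Two bonds form, C7-C8 and C4-O6. C8-O6 drops to a single bond. C7-C3 and C2-C4 each drop to a single bond as well, and C3-C2 rises to a double bond. The product holds a ring of six atoms with one oxygen in it. At the transition state of every member, the reacting atoms form a ring of six atoms.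

Where does the varied group sit relative to all this? C3 takes part in neither new bond. It is bonded directly to C7, one end of the new carbon-carbon link, and C2 stands between it and C4. In the product the group sits on the ring's double bond.

What do the six have in common as drawn? The atom attached to C3 sorts them into two sets. In the chloro, bromo and fluoro members that atom is a halogen. In the methyl, formyl and trifluoromethyl members it is a carbon, which carries three hydrogens, an oxygen and a hydrogen, or three fluorines, in that order.

Does this division show in the barriers? Before any energy can be trusted, its definition has to be plain. Unless something else is named, an energy here is an electronic energy at ωB97M-V/def2-TZVP on geometries from B3LYP-D3(BJ)/def2-SVP in the gas phase, and a barrier is counted from the separated molecules. The members are compared by their exo transition states, and the endo ones are left out. How high, then, is the climb for each group? In rising order of the barrier in electronic energy above the separated molecules at ωB97M-V/def2-TZVP//B3LYP-D3(BJ)/def2-SVP in the gas phase: the formyl member, 28.5 kcal/mol, and the fluoro member, 28.6 kcal/mol, and the bromo member, 28.7 kcal/mol, and the chloro member, 28.7 kcal/mol, and the trifluoromethyl member, 28.9 kcal/mol, and the methyl member, 29.5 kcal/mol, about the same. The whole series covers a range of 1.0 kcal/mol between the lowest and the highest value of the barrier in electronic energy above the separated molecules at ωB97M-V/def2-TZVP//B3LYP-D3(BJ)/def2-SVP in the gas phase in the series.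

A list of barriers leaves the real question open: which other quantity changes from member to member along with the barrier? One quantity at a time is the only honest way to ask, and the energy of the whole reaction comes first. The chloro group brings a reaction energy for the chloro member of -25.6 kcal/mol in electronic energy between the separate, relaxed molecules of the two sides at ωB97M-V/def2-TZVP//B3LYP-D3(BJ)/def2-SVP in the gas phase. The bromo group comes with a reaction energy for the bromo member of -25.8 kcal/mol in electronic energy between the separate, relaxed molecules of the two sides at ωB97M-V/def2-TZVP//B3LYP-D3(BJ)/def2-SVP in the gas phase. For the fluoro group the calculation has a reaction energy for the fluoro member of -24.5 kcal/mol in electronic energy between the separate, relaxed molecules of the two sides at ωB97M-V/def2-TZVP//B3LYP-D3(BJ)/def2-SVP in the gas phase. Turning to a carbon on C3, the methyl group brings a reaction energy for the methyl member of -24.8 kcal/mol in electronic energy between the separate, relaxed molecules of the two sides at ωB97M-V/def2-TZVP//B3LYP-D3(BJ)/def2-SVP in the gas phase. The formyl group comes with a reaction energy for the formyl member of -28.6 kcal/mol in electronic energy between the separate, relaxed molecules of the two sides at ωB97M-V/def2-TZVP//B3LYP-D3(BJ)/def2-SVP in the gas phase. The trifluoromethyl group has a reaction energy for the trifluoromethyl member of -27.8 kcal/mol in electronic energy between the separate, relaxed molecules of the two sides at ωB97M-V/def2-TZVP//B3LYP-D3(BJ)/def2-SVP in the gas phase.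

Those values describe the two ends of the reaction. What of the saddle point itself? The bond that forms at C7 stands right beside the varied group, so its length is the next thing to check. The three with a halogen on C3 show a C7-C8 distance of 2.07 Å at the transition state of the chloro member, a C7-C8 distance of 2.07 Å at the transition state of the bromo member and a C7-C8 distance of 2.05 Å at the transition state of the fluoro member. The three with a carbon on C3 show a C7-C8 distance of 2.06 Å at the transition state of the methyl member, a C7-C8 distance of 2.09 Å at the transition state of the formyl member and a C7-C8 distance of 2.10 Å at the transition state of the trifluoromethyl member.

A distance alone gives no measure of how far a bond has come. For that a bond order is needed, and its definition has to be stated. The bond orders are of Wiberg's kind, in the IAO basis, at B3LYP-D3(BJ)/def2-SVP. How do the two forming bonds stand, taken as a pair? For the halogens, on average the two forming bonds stand at 42% of their change in bond order at the transition state of the chloro member; on average the two forming bonds stand at 42% of their change in bond order at the transition state of the bromo member; on average the two forming bonds stand at 42% of their change in bond order at the transition state of the fluoro member. For the carbon groups, on average the two forming bonds stand at 41% of their change in bond order at the transition state of the methyl member; on average the two forming bonds stand at 40% of their change in bond order at the transition state of the formyl member; on average the two forming bonds stand at 41% of their change in bond order at the transition state of the trifluoromethyl member.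

An average can hide two unequal bonds, so each bond needs a look of its own. In one case with a halogen on C3, C7-C8 has made 46% of its change in bond order at the transition state of the chloro member, and C4-O6 has made 37% of its change in bond order. In one case with a carbon on C3, C7-C8 has made 43% of its change in bond order at the transition state of the formyl member, and C4-O6 has made 38% of its change in bond order.

How evenly do the bonds change across all six? The three with a halogen on C3 carry a synchronicity of 0.89 at the transition state of the chloro member, a synchronicity of 0.90 at the transition state of the bromo member and a synchronicity of 0.87 at the transition state of the fluoro member. The three with a carbon on C3 carry a synchronicity of 0.86 at the transition state of the methyl member, a synchronicity of 0.93 at the transition state of the formyl member and a synchronicity of 0.94 at the transition state of the trifluoromethyl member.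

One check remains: where on the path does the saddle point stand? The transition state is central in all six members.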